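`FC(F)(F)[C:4]1=[N:1][C@@H:9](c2ccccc2Cl)[CH2:6]1`

Start with what hangs on the ring. C4 carries a trifluoromethyl group and is joined to N1 by a double bond. C9 carries one hydrogen and a phenyl ring with chlorine at the ortho position. C6 is a methylene that links C4 and C9. The reactant is drawn as a four-membered ring.

The reaction as drawn is `FC(F)(F)[C:4]1=[N:1][C@@H:9](c2ccccc2Cl)[CH2:6]1>>FC(F)(F)[C:4](/[N:1]=[CH:9]\c1ccccc1Cl)=[CH2:6]`.

The step drawn here, read from left to right, is a four-electron ring opening of a 1-azetine.

Reading the two sides against each other, C6-C9 breaks. C4-N1 drops to a single bond. N1-C9 rises to a double bond, and C6-C4 rises to a double bond. The product is an open chain, with C6 as a terminal methylene on C4 and the chlorophenyl group on C9.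

How high is the climb to get there? Does that number move with the kind of energy quoted, with the method, or with a solvent?

Barriers are counted from the reactant at its lowest located minimum; unless something else is named they are given in electronic energy, in the gas phase, at ωB97M-V/def2-TZVP//B3LYP-D3(BJ)/def2-SVP. For this step the calculation arrives at a barrier of 39.8 kcal/mol in electronic energy above the reactant at its lowest located minimum at ωB97M-V/def2-TZVP//B3LYP-D3(BJ)/def2-SVP in the gas phase.

Now go through the kinds of energy. With zero-point energy included, the step has a barrier of 37.9 kcal/mol in electronic energy with zero-point energy above the reactant at its lowest located minimum at ωB97M-V/def2-TZVP//B3LYP-D3(BJ)/def2-SVP in the gas phase. Next comes a barrier of 37.9 kcal/mol in enthalpy above the reactant at its lowest located minimum at ωB97M-V/def2-TZVP//B3LYP-D3(BJ)/def2-SVP in the gas phase. The free energy picture has a barrier of 37.8 kcal/mol in free energy (harmonic, 1 atm) above the reactant at its lowest located minimum at ωB97M-V/def2-TZVP//B3LYP-D3(BJ)/def2-SVP in the gas phase.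

The treatment of low modes after Grimme places each vibration's entropy between that of a harmonic oscillator and that of a free rotor, closer to the rotor the softer the vibration, while zero-point energy and enthalpy stay harmonic. That treatment gives a barrier of 37.9 kcal/mol in free energy (low modes after Grimme, 1 atm) above the reactant at its lowest located minimum at ωB97M-V/def2-TZVP//B3LYP-D3(BJ)/def2-SVP in the gas phase.

The standard state comes next. The harmonic treatment then gives a barrier of 37.8 kcal/mol in free energy (harmonic, 1 M) above the reactant at its lowest located minimum at ωB97M-V/def2-TZVP//B3LYP-D3(BJ)/def2-SVP in the gas phase, and the low-mode treatment gives a barrier of 37.9 kcal/mol in free energy (low modes after Grimme, 1 M) above the reactant at its lowest located minimum at ωB97M-V/def2-TZVP//B3LYP-D3(BJ)/def2-SVP in the gas phase.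

The method can change while the structures stay put. Keeping the structures of the saddle point and of the minima on both sides as B3LYP-D3(BJ)/def2-SVP gave them, the barrier in electronic energy above the reactant at its lowest located minimum in the gas phase is 34.7 kcal/mol at B3LYP-D3(BJ)/def2-SVP, 34.4 kcal/mol at B3LYP-D3(BJ)/def2-TZVP, 39.8 kcal/mol at M06-2X/6-31G(d), 41.1 kcal/mol at ωB97X-D/6-311+G(d,p) and 39.8 kcal/mol at ωB97M-V/def2-TZVP.

Now take each method against the one that produced the geometries. Beginning with the basis set alone, in electronic energy in the gas phase, the change from B3LYP-D3(BJ)/def2-SVP to B3LYP-D3(BJ)/def2-TZVP//B3LYP-D3(BJ)/def2-SVP moves the barrier, counted from the reactant at its lowest located minimum, by 0.3 kcal/mol, which counts as about the same. For the second comparison, in electronic energy in the gas phase, the change from B3LYP-D3(BJ)/def2-SVP to M06-2X/6-31G(d)//B3LYP-D3(BJ)/def2-SVP raises the barrier, counted from the reactant at its lowest located minimum, by 5.1 kcal/mol. For the third, in electronic energy in the gas phase, the change from B3LYP-D3(BJ)/def2-SVP to ωB97X-D/6-311+G(d,p)//B3LYP-D3(BJ)/def2-SVP raises the barrier, counted from the reactant at its lowest located minimum, by 6.4 kcal/mol.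

Solvent comes last, with two continuum models in each of two solvents. Here the calculation has it that going from the gas phase to a conductor-like polarizable continuum model of acetonitrile at B3LYP-D3(BJ)/def2-SVP, in electronic energy, moves the barrier, counted from the reactant at its lowest located minimum, by 0.1 kcal/mol, which counts as about the same. With the second model for that solvent, going from the gas phase to the SMD (solvation model based on density) continuum model of acetonitrile at B3LYP-D3(BJ)/def2-SVP, in electronic energy, raises the barrier, counted from the reactant at its lowest located minimum, by 1.1 kcal/mol. Turning to the other solvent, going from the gas phase to a conductor-like polarizable continuum model of toluene at B3LYP-D3(BJ)/def2-SVP, in electronic energy, moves the barrier, counted from the reactant at its lowest located minimum, by 0.1 kcal/mol, which counts as about the same. With its second model, going from the gas phase to the SMD (solvation model based on density) continuum model of toluene at B3LYP-D3(BJ)/def2-SVP, in electronic energy, moves the barrier, counted from the reactant at its lowest located minimum, by 1.0 kcal/mol, which counts as about the same.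

That leaves the other end of the path, the open chain.

The step has a reaction energy in electronic energy between the minima at the two ends of the path at B3LYP-D3(BJ)/def2-SVP in the gas phase that comes to -7.4 kcal/mol.

The step also has a reaction energy in electronic energy between the minima at the two ends of the path at ωB97M-V/def2-TZVP//B3LYP-D3(BJ)/def2-SVP in the gas phase that comes to -1.7 kcal/mol.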